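What does the step `F[C:4]F.COC[CH:9]=[C:5](C)C>>COC[C@@H:9]1[C:4](F)(F)[C:5]1(C)C` build, and which bonds does it change? The carbene `F[C:4]F` is a single carbon, C4, bearing two fluorine atoms and no other substituent. The alkene `COC[CH:9]=[C:5](C)C` has its double bond between C9 and C5; C9 carries one hydrogen and a methoxymethyl group, whose ether oxygen stands one carbon away from C9, and C5 carries two methyl groups. The step drawn here, read from left to right, is an addition of a singlet carbene to an alkene (cyclopropanation). Two molecules stand on the left and one on the right: the product `COC[C@H:9]1[C:5](C)(C)[C:4]1(F)F`, a cyclopropane. Two bonds form, C4-C9 and C4-C5, and C4 is then bonded to four atoms: its two fluorine atoms, C9 and C5. C9-C5 drops to a single bond, and no bond breaks. The three carbons C4, C9 and C5 make up the ring. In the product, C5 is bonded to four carbon atoms: C4, C9 and the two methyl carbons. C9 is the one carbon of the product drawn with a defined configuration. Electronic energies in the gas phase are used throughout; reaction energies are differences between the separate, relaxed molecules of the two sides; both levels are run on one set of geometries, from B3LYP-D3(BJ)/def2-SVP. At M06-2X/def2-TZVP this step's reaction energy is -54.3 kcal/mol; at ωB97M-V/def2-TZVP it is -50.7 kcal/mol, a shift of +3.6 kcal/mol. In this class, with 153 steps counted, the shift has a median of +2.9 kcal/mol, eight of ten from +2.3 kcal/mol to +3.4 kcal/mol; this step, one of those counted, lies over that span. Given a further step of the class, the class's rule gives that step's reaction energy at ωB97M-V/def2-TZVP as the one at M06-2X/def2-TZVP plus 2.9 kcal/mol, usually to within 0.6 kcal/mol, that span's farthest reach from its median; what the margin covers is the shift's spread among the counted steps, not the error of either level. For this step the rule yields -54.3 kcal/mol plus 2.9 kcal/mol, that is -51.4 kcal/mol; the calculation at ωB97M-V/def2-TZVP has -50.7 kcal/mol; the difference, 0.7 kcal/mol, is outside the margin; the rule aside, 3.6 kcal/mol separates the value at M06-2X/def2-TZVP from the value at ωB97M-V/def2-TZVP.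

How often such an estimate holds was counted on some computed cases of the class; for further cases it may hold less often.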